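Question: what barrier does each of four levels of theory give for the step `O=[C:5]=[C:6](Cl)Cl.COC(OC)[C:2]#[C:4]C>>COC(OC)[C:2]1=[C:4](C)[C:5](=O)[C:6]1(Cl)Cl`, and how far does each value lie from the value at the level of the geometry?

Two bonds have to be made: C6-C2 forms and C5-C4 forms. No bond has to be broken outright, yet two bonds lose order as drawn. C6-C5, a double bond in the starting molecule, drops to a single bond, and C4-C2, a triple bond in the starting molecule, becomes a double bond. C6 carries the two chlorine atoms and C5 the oxygen atom, while C2 carries the dimethoxymethyl group and C4 the methyl group. The drawn product holds a ring of four carbon atoms.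

As drawn, from left to right, this step is a [2+2] cycloaddition of a ketene with an alkyne to a cyclobutenone.

The saddle point and the minima on both sides were optimised at B3LYP-D3(BJ)/def2-SVP, and every other level is a single point on those geometries. How high is the barrier at the level of the geometry? What does each of the other levels give, and how far does each lie from that value?

Here the level is B3LYP-D3(BJ)/def2-SVP in the gas phase, energies are told in electronic energy and a barrier is measured from the separated molecules, save where something else is named. The step has a 7.9 kcal/mol barrier in electronic energy above the separated molecules at B3LYP-D3(BJ)/def2-SVP in the gas phase. A change of basis set alone gives a 6.3 kcal/mol barrier in electronic energy above the separated molecules at B3LYP-D3(BJ)/6-31G(d)//B3LYP-D3(BJ)/def2-SVP in the gas phase. A second functional, with a further basis set, gives a 7.9 kcal/mol barrier in electronic energy above the separated molecules at PBE0-D3(BJ)/def2-TZVP//B3LYP-D3(BJ)/def2-SVP in the gas phase. A third functional, with that same basis set, gives a 15.6 kcal/mol barrier in electronic energy above the separated molecules at ωB97X-D/def2-TZVP//B3LYP-D3(BJ)/def2-SVP in the gas phase.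

Now the reaction energies, level by level in the same order. The level of the geometry gives a reaction energy that comes to -62.4 kcal/mol in electronic energy between the separate, relaxed molecules of the two sides at B3LYP-D3(BJ)/def2-SVP in the gas phase. The change of basis set gives a reaction energy that comes to -63.5 kcal/mol in electronic energy between the separate, relaxed molecules of the two sides at B3LYP-D3(BJ)/6-31G(d)//B3LYP-D3(BJ)/def2-SVP in the gas phase. The second functional gives a reaction energy that comes to -63.4 kcal/mol in electronic energy between the separate, relaxed molecules of the two sides at PBE0-D3(BJ)/def2-TZVP//B3LYP-D3(BJ)/def2-SVP in the gas phase. The third functional gives a reaction energy that comes to -58.7 kcal/mol in electronic energy between the separate, relaxed molecules of the two sides at ωB97X-D/def2-TZVP//B3LYP-D3(BJ)/def2-SVP in the gas phase.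

That leaves the shifts of the barrier, taken in the same order. With B3LYP-D3(BJ)/def2-SVP as the reference, B3LYP-D3(BJ)/6-31G(d)//B3LYP-D3(BJ)/def2-SVP gives a barrier, counted from the separated molecules, that is 1.6 kcal/mol lower, in electronic energy in the gas phase. The second functional comes next: from B3LYP-D3(BJ)/def2-SVP to PBE0-D3(BJ)/def2-TZVP//B3LYP-D3(BJ)/def2-SVP the barrier, counted from the separated molecules, moves by 0.0 kcal/mol: the two values count as about the same; both barriers are in electronic energy in the gas phase. The third functional closes the series: with B3LYP-D3(BJ)/def2-SVP as the reference, ωB97X-D/def2-TZVP//B3LYP-D3(BJ)/def2-SVP gives a barrier, counted from the separated molecules, that is 7.7 kcal/mol higher, in electronic energy in the gas phase.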